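`O=C[CH2:4][C@H:3](c1ccco1)[O:2][CH:1]=[O:7]`

Notes to self on the formate step. C3 carries the furan ring and the ester oxygen O2, and O2 is joined to C1 of the formate group, whose carbonyl oxygen is O7. Next door, C4 carries H4 and the formyl group. As drawn: `O=C[CH2:4][C@H:3](c1ccco1)[O:2][CH:1]=[O:7]>>O=C/[CH:4]=[CH:3]/c1ccco1.[O:2]=[CH:1][OH:7]`. The step drawn here, read from left to right, is an ester pyrolysis (syn elimination of an acid from a carboxylic or carbonic ester). Reading the drawing, H4-O7 forms, H4-C4 breaks and C3-O2 breaks. C4-C3 rises to a double bond, O2-C1 rises to a double bond and C1-O7 drops to a single bond. At the transition state the reacting atoms form a ring of six atoms. That structure is s-cis: the carbonyl oxygen of the formyl group lies on the same side of its bond to C4 as the forming double bond C4-C3.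

The forecaster reasoned that the furan ring on C3 would take up positive charge as C3-O2 stretched, and that this would put the change in C3-O2 ahead of the change in H4-O7. It thought the formyl group on C4 would make H4 acidic and ease its transfer to O7. It expected both effects to bring the barrier below that of an unactivated alkyl formate. The forecaster pictured a single concerted stage with one transition state and no intermediate. It judged that the transition state would sit near the middle of the path, with bond making and bond breaking comparable overall.

Now the path itself. For all the numbers below, unless something else is named, an energy here is an electronic energy at B3LYP-D3(BJ)/def2-SVP in the gas phase and a barrier is counted from the minimum at the reactant end of the path. Bond orders are Wiberg bond orders in the IAO basis and charges are IAO charges. The atoms to watch are H4, O7, C4, C3 and O2. 2% into the stretch of the path in which the bonds change, the electronic energy at B3LYP-D3(BJ)/def2-SVP in the gas phase stands at 8.1 kcal/mol above the minimum at the reactant end of the path; H4-O7 is 1.90 Å long (bond order 0.04), H4-C4 is 1.10 Å long (0.86), C3-O2 is 1.55 Å long (0.83).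

Where does the transition state lie? The transition state is reached at 66% of the stretch of the path in which the bonds change. The blind forecast that the transition state would be central holds: the three forming and breaking bonds have made 53% of their change in bond order at the transition state, on average: by that measure (under 40% early, over 60% late) it is central; where it lies on the way, in per cent of the stretch, is another measure.

Do the bonds change together or one after the other? The blind forecast that the path would run in one stage holds: along the path the bonds change in one stage. Bond by bond, C3-O2 has made half of its change by 58% of the stretch of the path in which the bonds change; H4-O7 has made half of its change by 66% of that stretch; H4-C4 has made half of its change by 66% of that stretch. At the transition state itself, H4-C4 and H4-O7 are about equally far along at the transition state. On the sequence of the bond changes, the blind forecast that C3-O2 would change before H4-O7 along the path has the numbers leaning its way: they put C3-O2 ahead, though not by enough on every measure for a firm call.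

How high is the climb? The calculation gives a barrier that comes to 37.1 kcal/mol in electronic energy above the minimum at the reactant end of the path at ωB97M-V/def2-TZVP//B3LYP-D3(BJ)/def2-SVP in the gas phase. Beside it stands a barrier that comes to 29.6 kcal/mol in electronic energy above the minimum at the reactant end of the path at B3LYP-D3(BJ)/def2-SVP in the gas phase. The blind forecast of 36.0 kcal/mol for the barrier in electronic energy above the minimum at the reactant end of the path at B3LYP-D3(BJ)/def2-SVP in the gas phase proved 6.4 kcal/mol too high.

Now H4-O7, H4-C4 and C3-O2 once more. 97% into the stretch of the path in which the bonds change, the electronic energy at B3LYP-D3(BJ)/def2-SVP in the gas phase stands at 15.1 kcal/mol above the minimum at the reactant end of the path; H4-O7 is 0.99 Å long (bond order 0.73), H4-C4 is 1.75 Å long (0.10), C3-O2 is 2.19 Å long (0.10). From the point at 97% of that stretch the energy has 26.2 kcal/mol yet to fall to the minimum at the product end of the path. Overall the step has a -11.1 kcal/mol reaction energy in electronic energy between the minima at the two ends of the path at B3LYP-D3(BJ)/def2-SVP in the gas phase. B3LYP-D3(BJ)/def2-SVP puts this step's reaction energy too low: on the same geometries ωB97M-V/def2-TZVP gives -3.5 kcal/mol.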